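`[CH:7]#[N+:1][O-:9].c1coc([CH:5]=[O:2])n1`

Ring to watch: C7, N1, O9, C5 and O2, five atoms, all labelled in `[CH:7]#[N+:1][O-:9].c1coc([CH:5]=[O:2])n1>>c1coc([C@H:5]2[O:9][N:1]=[CH:7][O:2]2)n1`. The step drawn here, read from left to right, is a 1,3-dipolar cycloaddition of a nitrile oxide to a carbonyl group.

Left side, two molecules. The first, `[CH:7]#[N+:1][O-:9]`, is the nitrile oxide: a three-atom chain in which C7 has a triple bond to N1, N1 carries a formal plus charge and O9 a formal minus charge. The one substituent on C7 is a hydrogen. The second, `c1coc([CH:5]=[O:2])n1`, is an aldehyde on an oxazole ring, with a double bond between C5 and O2. The oxazole is attached to C5 through the ring carbon that stands between the ring oxygen and the ring nitrogen, and the other substituent on C5 is a hydrogen.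

Right side, one molecule: `c1coc([C@H:5]2[O:9][N:1]=[CH:7][O:2]2)n1`. Two bonds are new there. C7-O2 forms between the carbon of the nitrile oxide and the oxygen of the aldehyde. O9-C5 forms between the oxygen of the nitrile oxide and the carbon of the aldehyde. C7-N1 drops to a double bond, and O2-C5 drops to a single bond. Both formal charges are gone on the product side. C5 is a stereocentre there, drawn as one configuration.

The level is B3LYP-D3(BJ)/def2-SVP in the gas phase, for geometries and harmonic frequencies too; a reaction energy here is the product side's energy less the reactant side's, taken between the separate, relaxed molecules of the two sides; the class is one in which two molecules become one. For this step the calculation gives a reaction energy of -28.9 kcal/mol in electronic energy and of -24.1 kcal/mol with zero-point energy: its correction is +4.8 kcal/mol. The correction is a change in zero-point energy, the energy that every vibration keeps even at absolute zero: one molecule made from two has more vibrations than the two had together. Over all 22,029 computed steps in which two molecules become one, whatever their class, none larger than 28 non-hydrogen atoms, the median of the corrections is +4.5 kcal/mol and four in five fall between +3.4 kcal/mol and +5.6 kcal/mol; a step of an unknown class can go by this: add 4.5 kcal/mol to its electronic reaction energy, give or take 1.1 kcal/mol. That margin comes from the classes counted, most of them cycloadditions, and holds less often outside them. In this one class 73 steps are counted: median correction +3.8 kcal/mol, four fifths of them between +3.1 kcal/mol and +4.8 kcal/mol; this step's own correction lies at the upper end of that range. On a further step of the class the estimate of the reaction energy with zero-point energy is its electronic reaction energy plus 3.8 kcal/mol, give or take 1.0 kcal/mol, as far as that range reaches from the median; a margin here is on the correction alone, not on the reaction energy's own accuracy. On this step, by the count of molecules alone, -28.9 kcal/mol plus 4.5 kcal/mol gives -24.4 kcal/mol, 0.3 kcal/mol from the computed -24.1 kcal/mol: inside the count's margin of 1.1 kcal/mol. The class's rule on this step: -28.9 kcal/mol plus 3.8 kcal/mol gives -25.1 kcal/mol, 1.0 kcal/mol from the computed -24.1 kcal/mol, inside the class's margin of 1.0 kcal/mol; the nearer estimate is the coarser one. With the geometries unchanged, a better level, ωB97M-V/def2-TZVP, gives this step an electronic reaction energy of -37.1 kcal/mol.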